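`CC(=O)c1cc[c:3]([O:5][C:1](C)=[S:9])cc1`

Ring carbon C3 bears O5, its two ring neighbours each carry a hydrogen, and the carbon opposite it in the benzene ring bears an acetyl group, as the reaction drawn here has it: `CC(=O)c1cc[c:3]([O:5][C:1](C)=[S:9])cc1>>CC(=O)c1cc[c:3]([S:9][C:1](C)=[O:5])cc1`. The step drawn here, read from left to right, is a 1,3 shift of an aryl group from oxygen to sulfur in O-aryl thiono compounds. O5 joins C3 to C1, which carries a methyl group and a double bond to S9, a terminal sulfur with no other substituent. Between C3 and S9 lie O5 and C1 in the reactant `CC(=O)c1cc[c:3]([O:5][C:1](C)=[S:9])cc1`, a neutral molecule with no formal charge on any atom. The new bond C3-S9 forms and C3-O5 breaks, both at ring carbon C3. O5-C1 rises to a double bond and C1-S9 drops to a single bond. In the product `C[C:1](=[O:5])[S:9][c:3]1ccc(C(C)=O)cc1`, C3 bears S9, S9 links the ring to C1, and C1 bears O5 as a carbonyl oxygen beside its methyl group. The geometries come from B3LYP-D3(BJ)/def2-SVP; the barriers, electronic energies in the gas phase, count from the reactant at its lowest located minimum. This step's barrier reads 39.9 kcal/mol at B3LYP-D3(BJ)/def2-SVP and 41.7 kcal/mol at ωB97M-V/def2-TZVP, a move by +1.8 kcal/mol. The moves of 253 steps computed alike in its class have the median +1.6 kcal/mol; eight of ten are found in the span from +1.0 kcal/mol to +2.2 kcal/mol: this step lies inside that span. What carries over to a next step computed alike is the barrier at B3LYP-D3(BJ)/def2-SVP plus the class's median, with an allowance of 0.6 kcal/mol, as an estimate of the barrier at ωB97M-V/def2-TZVP: it held in eight of ten or more of these steps. Left as they are, this step's two barriers are 1.8 kcal/mol apart; the sum with the median is 41.5 kcal/mol, 0.2 kcal/mol the distance left: within the allowance. None of the 253 steps counted is this step.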